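The drawn step is `C/C(C1OCCO1)=[C:7]1\[CH2:5][C:6](=O)[O:4]1>>CC(C1OCCO1)=[C:7]=[O:4].O=[C:6]=[CH2:5]`. The reactant holds a four-membered lactone ring. O4 links C7 to the carbonyl carbon C6, and the methylene C5 stands between C6 and C7. C7 carries an exocyclic double bond to a carbon that bears a methyl group and a cyclic acetal group. As drawn, from left to right, this step is a [2+2] cycloreversion of a 4-alkylidene beta-lactone to two ketenes. C5-C7 and C6-O4 break. C5-C6 rises to a double bond, and O4-C7 rises to a double bond.

Two things have to be known: how high the saddle point lies and where the step ends. What could be asked of the structures alone? The forecaster reasoned that two ketenes joining into this ring should release energy, since the ring trades two weak cumulated pi bonds for two single bonds. The reverse fragmentation should therefore be endothermic. It expected the methyl and acetal groups to stabilise the substituted ketene somewhat and trim that cost. The forecaster judged that cleaving a carbon-carbon and a carbon-oxygen single bond would be costly before the new cumulated pi bonds form. The barrier should sit above the reaction energy.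

On what terms can a height be stated at all? Unless something else is named, an energy here is an electronic energy at ωB97M-V/def2-TZVP on geometries from B3LYP-D3(BJ)/def2-SVP in the gas phase, and a barrier is counted from the reactant at its lowest located minimum. The calculation finds a barrier in electronic energy above the reactant at its lowest located minimum at ωB97M-V/def2-TZVP//B3LYP-D3(BJ)/def2-SVP in the gas phase that comes to 51.2 kcal/mol. The blind forecast of 45.0 kcal/mol for the barrier in electronic energy above the reactant at its lowest located minimum at ωB97M-V/def2-TZVP//B3LYP-D3(BJ)/def2-SVP in the gas phase came out 6.2 kcal/mol too low.

Is that bare figure the one to trust? Vibrations come next, and they bring a barrier in electronic energy with zero-point energy above the reactant at its lowest located minimum at ωB97M-V/def2-TZVP//B3LYP-D3(BJ)/def2-SVP in the gas phase that comes to 48.3 kcal/mol. Enthalpy is the next kind to ask about, and here stands a barrier in enthalpy above the reactant at its lowest located minimum at ωB97M-V/def2-TZVP//B3LYP-D3(BJ)/def2-SVP in the gas phase that comes to 48.7 kcal/mol. Free energy then offers a barrier in free energy (harmonic, 1 atm) above the reactant at its lowest located minimum at ωB97M-V/def2-TZVP//B3LYP-D3(BJ)/def2-SVP in the gas phase that comes to 47.7 kcal/mol. What of the soft vibrations? Their treatment yields a barrier in free energy (low modes after Grimme, 1 atm) above the reactant at its lowest located minimum at ωB97M-V/def2-TZVP//B3LYP-D3(BJ)/def2-SVP in the gas phase that comes to 48.0 kcal/mol.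

One more choice needs checking. The standard state of a free energy for dissolved species is the fixed concentration at which each species is taken to stand when that free energy is quoted. The harmonic route now arrives at a barrier in free energy (harmonic, 1 M) above the reactant at its lowest located minimum at ωB97M-V/def2-TZVP//B3LYP-D3(BJ)/def2-SVP in the gas phase that comes to 47.7 kcal/mol. The route with treated low modes arrives at a barrier in free energy (low modes after Grimme, 1 M) above the reactant at its lowest located minimum at ωB97M-V/def2-TZVP//B3LYP-D3(BJ)/def2-SVP in the gas phase that comes to 48.0 kcal/mol.

From where is all this counted? The path has its own reactant end, and from there the climb is a barrier in electronic energy above the minimum at the reactant end of the path at ωB97M-V/def2-TZVP//B3LYP-D3(BJ)/def2-SVP in the gas phase that comes to 51.3 kcal/mol.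

Where does the step lead? The path shows a 26.6 kcal/mol reaction energy in electronic energy between the minima at the two ends of the path at B3LYP-D3(BJ)/def2-SVP in the gas phase. It also shows a 27.5 kcal/mol reaction energy in electronic energy between the minima at the two ends of the path at ωB97M-V/def2-TZVP//B3LYP-D3(BJ)/def2-SVP in the gas phase. The two sides show a 29.4 kcal/mol reaction energy in electronic energy between the separate, relaxed molecules of the two sides at ωB97M-V/def2-TZVP//B3LYP-D3(BJ)/def2-SVP in the gas phase. The blind forecast of 21.0 kcal/mol for the reaction energy in electronic energy between the separate, relaxed molecules of the two sides at ωB97M-V/def2-TZVP//B3LYP-D3(BJ)/def2-SVP in the gas phase came out 8.4 kcal/mol too low.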